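`CC(C)(C)[C:10]1=[CH:8][C@@H:3]2[O:9][C:4](=O)[C@@:7]1(Cl)[CH:1]=[CH:6]2>>O=[C:4]=[O:9].CC(C)(C)[c:10]1[c:7](Cl)[cH:1][cH:6][cH:3][cH:8]1`

`O=[C:4]1[O:9][C@H:3]2[CH:6]=[CH:1][C@:7]1(Cl)[C:10](c1cccs1)=[CH:8]2>>O=[C:4]=[O:9].Cl[c:7]1[cH:1][cH:6][cH:3][cH:8][c:10]1-c1cccs1`

Taken from left to right as drawn, the one reaction is a retro-Diels-Alder loss of carbon dioxide from the bicyclic adduct of a 2-pyrone and an alkyne and so is the other.

Same in the tert-butyl member and the 2-thienyl member: the left-hand side is one bicyclic molecule with bridgeheads C3 and C7. Three two-atom bridges run between them: C8 and C10, joined by a double bond; C6 and C1, joined by a double bond; and O9 and C4, with C4 the carbonyl carbon of the lactone. C7 carries the chlorine. The right-hand side of each is two separate molecules: carbon dioxide, made of C4, O9 and the carbonyl oxygen, and a benzene ring of C1, C3, C6, C7, C8 and C10, with the chlorine still on C7.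

Two bonds break, the same two in both members: C7-C4 and C3-O9. No bond forms between atoms that are unbonded on the left-hand side. O9-C4 rises to a double bond. C7-C1, C7-C10, C6-C3 and C3-C8 gain double-bond character, and the drawn double bonds C1-C6 and C10-C8 become bonds of the benzene ring.

The one change is the group on C10: tert-butyl in the tert-butyl member; in the 2-thienyl member, a five-membered sulfur ring bound through the carbon next to sulfur. On the left-hand side the group stands on one end of the C10-C8 double bond. C10 is bonded to C7, so the group is next to an atom of the broken C7-C4, and C10 lies two bonds from C3. On the right-hand side the group stands on the benzene ring, on the carbon next to the chlorine-bearing C7.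

Structures are not part of the comparison: reactants and products are the gas-phase ones in both media; a difference of 1.0 kcal/mol or less is too close to call; above that, the lower reaction energy is the more negative or less positive one; the level B3LYP-D3(BJ)/def2-SVP and electronic energy are common to the four reaction energies; right-hand side less left-hand side, taken between the separate, relaxed molecules of the two sides: that is either member's reaction energy. For the reaction energy in the gas phase the calculation returns -49.1 kcal/mol for the tert-butyl member and -51.2 kcal/mol for the 2-thienyl member; the two differ by 2.1 kcal/mol, with the 2-thienyl member the lower. The reaction energies in a conductor-like polarizable continuum model of acetonitrile are -45.9 kcal/mol (the tert-butyl member) and -47.9 kcal/mol (the 2-thienyl member): a difference of 2.0 kcal/mol, and the 2-thienyl member lies lower. The difference, the 2-thienyl member's reaction energy less the tert-butyl member's, is itself a reaction energy: that of a formal exchange, the 2-thienyl member's reaction run forwards and the tert-butyl member's run backwards. The tert-butyl member's reaction energy shifts by +3.2 kcal/mol between the gas phase and the conductor-like model of acetonitrile; the 2-thienyl member's shifts by +3.3 kcal/mol: the difference goes from -2.1 kcal/mol to -2.0 kcal/mol, a change of 0.1 kcal/mol. For this class the count runs over 326 pairs, which draw on 245 reactions: signs aside, the median is 3.1 kcal/mol for a reaction energy's shift and 0.3 kcal/mol for a difference's change, and 0.5 kcal/mol bounds the change in eight pairs out of ten; for the 247 pairs that can be ranked in the gas phase, the ranking in the conductor-like model of acetonitrile is the same in 234, reversed in none and too close to call in 13; this pair is part of that count. On a further pair from this class, take the difference in the conductor-like model of acetonitrile to be its value in the gas phase: within 0.5 kcal/mol of that value eight times out of ten; of the 247 ranked pairs the ranking survives in 234; for a single reaction energy the median shift is 3.1 kcal/mol, two times the difference's 0.3 kcal/mol or more; whether the continuum model is right in itself, these counts do not say. This pair: a change of 0.1 kcal/mol in the difference, within the 0.5 kcal/mol that covers eight pairs in ten; the ranking is the same both times: the 2-thienyl member lies lower in the gas phase and in the conductor-like model of acetonitrile.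

How often such an estimate holds was counted on some computed cases of the class; for further cases it may hold less often.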